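I start with what the forecaster could see. It could see the structures and the bonds that change. It could see no number from the calculation. I write the step as drawn: `CS[C:5](=[S:4])[O:6][CH2:1][CH2:2]C[Si](C)(C)C>>CS[C:5]([SH:4])=[O:6].C[Si](C)(C)C[CH:2]=[CH2:1]`. As drawn, from left to right, this step is a Chugaev elimination.

I read the reactant now. C5 carries the methylthio group, a double bond to S4 and a single bond to O6. O6 links C5 to C1. C1 is a methylene joined to C2. C2 carries H2 and the trimethylsilylmethyl group. The drawing fixes the changes. H2-S4 forms. H2-C2 breaks. C1-O6 breaks. C2-C1 rises to a double bond. O6-C5 rises to a double bond. C5-S4 drops to a single bond. The atoms S4, C5, O6, C1, C2 and H2 form a ring of six atoms. One product keeps S4, C5 and O6. The other keeps C1, C2 and the silicon group.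

Now the forecast. The forecaster reasoned that the methylthio group on C5 made S4 a fair acceptor for hydrogen. The forecaster judged that the trimethylsilylmethyl group would matter only mildly and leave the mechanism unchanged. The forecaster reasoned that the primary carbon C1 had no extra help for a positive centre, so it expected an ordinary barrier. The forecaster pictured H2 roughly midway between C2 and S4. H2-C2 should stretch clearly, and H2-S4 should stay somewhat longer than a finished bond. The forecaster argued that bond making and bond breaking would both be well along and neither complete. It concluded that the transition state would be central.

I turn to the calculation. Energies are given in electronic energy with zero-point energy at B3LYP-D3(BJ)/def2-SVP in the gas phase and a barrier is counted from the reactant at its lowest located minimum, unless something else is named. How high is the climb? The calculation arrives at a barrier that comes to 35.3 kcal/mol above the reactant at its lowest located minimum, in electronic energy with zero-point energy at B3LYP-D3(BJ)/def2-SVP in the gas phase. The blind forecast of 36.0 kcal/mol for the barrier in electronic energy with zero-point energy above the reactant at its lowest located minimum at B3LYP-D3(BJ)/def2-SVP in the gas phase proved 0.7 kcal/mol too high, which counts as a hit. Between the two sides of the equation stands an 8.8 kcal/mol reaction energy between the separate, relaxed molecules of the two sides, in electronic energy with zero-point energy at B3LYP-D3(BJ)/def2-SVP in the gas phase.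

I check the saddle point next. It carries a single imaginary frequency of 528i cm-1. The path runs in one stage. I ask what moves in that mode. Of the stretching of the three forming and breaking bonds in the imaginary mode, H2-S4 makes up 48%. Of the stretching of the three forming and breaking bonds in the imaginary mode, C1-O6 makes up 20%.

Now the hydrogen, on its old partner. The path opens with H2-C2 measuring 1.10 Å at the reactant end of the path. Then comes H2-C2 measuring 1.23 Å at the transition state. The forecast of 1.40 Å for H2-C2 proved 0.17 Å too long.

I follow the hydrogen to its new partner. The optimised saddle point has H2-S4 measuring 1.82 Å. The forecast of 1.65 Å for H2-S4 proved 0.17 Å too short. The path closes with H2-S4 measuring 1.35 Å at the product end of the path.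

One drawn bond remains. The reactant has C1-O6 measuring 1.44 Å at the reactant end of the path, and the saddle point has C1-O6 measuring 2.04 Å at the transition state.

I want the charge on the oxygen too. By bond order is meant the Wiberg bond order in the IAO basis, by charge the IAO charge. The path has -0.30 e on O6 at the reactant end of the path, and then -0.42 e on O6 at the transition state.

What remains is the look of the transition state. In the computed structure I find H2-S4 with a bond order of 0.30, H2-C2 with a bond order of 0.58 and C1-O6 with a bond order of 0.34. Around the ring I find C2-C1 with a bond order of 1.32, O6-C5 with a bond order of 1.50 and C5-S4 with a bond order of 1.30. I put these on a scale from start to finish. H2-S4 has made 31% of its change in bond order. H2-C2 has made 38% of its change in bond order. C1-O6 has made 62% of its change in bond order. At the transition state, C1-O6 is further along than H2-C2. At the transition state, H2-S4 is less advanced than C1-O6. On average the three forming and breaking bonds stand at 44% of their change in bond order at the transition state. The blind forecast that the transition state would be central holds: the saddle point is central.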